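Which bonds have to be made and broken, named by their atom labels, in `C=[C:2]([NH:1][NH:7]O)[CH3:4]>>[CH4:4].C=[C-:2]/[NH+:1]=[N:7]\O`?

The bonds that change in this step: a carbon-hydrogen bond forms, a carbon-carbon bond breaks, a hydrogen-nitrogen bond breaks and a nitrogen-nitrogen single bond becomes a double bond; the members of its class, steps that start from one molecule, drawn from a public data set and recomputed here, share this pattern. For the class it counts which bonds change and which of them share an atom, nothing else in the molecule; no member has more than 10 non-hydrogen atoms.

What is the starting molecule? It is one open chain, `C=[C:2]([NH:1][NH:7]O)[CH3:4]`. C2 is an alkene carbon: it holds a terminal methylene group through a double bond, the methyl carbon C4 and the nitrogen N1. N1 bears one hydrogen and is joined by a single bond to N7. N7 bears a hydroxyl group and the hydrogen H7.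

Where do the reacting atoms stand? As drawn, the four heavy atoms run in the sequence C4, C2, N1, N7, so the methyl carbon and the nitrogen that holds H7 lie at the two ends of that stretch.

What has to happen to them? N7-H7 breaks and C4-H7 forms, which passes H7 from one end of the stretch to the other. C4-C2 breaks in the same step, and the methyl carbon leaves the chain.

What comes out? Two molecules do: C4 with its four hydrogens is methane, `[CH4:4]`, and the remainder is `C=[C-:2]/[NH+:1]=[N:7]\O`. In the remainder, N7-N1 rises to a double bond, C2 carries a formal negative charge and N1 a formal positive charge.

Gas phase, electronic energies, barriers from the minimum at the reactant end of the path; the geometries come from B3LYP-D3(BJ)/def2-SVP.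

This step's barrier is 94.6 kcal/mol at M06-2X/def2-TZVP and 94.2 kcal/mol at ωB97M-V/def2-TZVP: it moves by -0.4 kcal/mol. Eight of ten of the 57 steps of its class computed alike show a move between -0.5 kcal/mol and +0.4 kcal/mol, with a median of 0.0 kcal/mol: this step lies inside that span. In the median the class hardly moves, by 0.0 kcal/mol: what matters is the allowance; the barrier at ωB97M-V/def2-TZVP of a next step computed alike is estimated by its barrier at M06-2X/def2-TZVP with the class's median added, give or take 0.5 kcal/mol: of the steps counted, eight of ten or more bear that out. If nothing is added, this step's barrier at M06-2X/def2-TZVP is 0.4 kcal/mol off the one at ωB97M-V/def2-TZVP; the class's median added gives a sum of 94.6 kcal/mol, 0.4 kcal/mol away: within the allowance. This step belongs to the 57 steps counted.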